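Student: When ethene slips into the carbon-oxygen bond next to the imine carbon, which atom's charge changes most toward positive on the way to the transition state: a methylene carbon of ethene, the imine carbon or the ether oxygen?

Tutor: Here is the reaction as drawn: `[H]/N=[CH:6]\[O:4]CO.[CH2:2]=[CH2:3]>>[H]/N=[CH:6]\[CH2:2][CH2:3][O:4]CO`. An imine carbon bound to an ether oxygen, which bears a hydroxymethyl group, meets ethene. C2-C6 forms, C3-O4 forms and C6-O4 breaks. The reacting atoms form a ring of four atoms at the transition state.

For the names, partner A is `[H]/N=[CH:6]\[O:4]CO`, which bears O4 and C6, and partner B is `[CH2:2]=[CH2:3]`, which bears C2 and C3. Mind the ends of the path for the ether and the alkene: where the path begins, the two partners lie side by side in one complex.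

Atom by atom, the IAO charge, at B3LYP-D3(BJ)/def2-SVP, in e at the reactant end of the path, then at the transition state, then at the product end: C6 0.21, 0.19, 0.05; O4 -0.37, -0.42, -0.41; C3 -0.28, -0.08, -0.03; C2 -0.27, -0.36, -0.28.

Your question has its reply among the carbons of ethene: the largest shift toward positive charge among the labelled atoms on the way to the transition state is C3's: 0.20 e. C3 is the methylene carbon of ethene that becomes attached to the ether oxygen O4. Looking at the whole alkene with its four hydrogens, partner B as a whole bears a net charge of +0.16 e at the transition state: it has given up that much negative charge to the other partner.

Once more in the order reactant end of the path, transition state, product end, the bonds that change have these Wiberg orders (IAO basis, at B3LYP-D3(BJ)/def2-SVP): C2-C6 0.00, 0.52, 1.01; C3-O4 0.00, 0.38, 0.97; C6-O4 1.04, 0.57, 0.00; C3-C2 2.03, 1.35, 0.99.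

The synchronicity at the transition state is 0.93: it is counted only over the bonds that form or break (C2-C6, C3-O4 and C6-O4), not over those that only change their order, and 1 would mean that all of them have gone through the same share of their change in bond order. C2-C6 makes up 47% of the stretching of the three forming and breaking bonds in the transition state's imaginary mode (754i cm-1): the largest share. C2-C6 joins the other methylene carbon of ethene to the imine carbon.

C3 is an end of the new bond to oxygen and also of the old double bond of ethene; added up over the changing bonds that end at one atom, the Wiberg orders at the reactant end of the path, at the transition state and at the product end come to: C3 (C3-O4 and C3-C2): 2.03, 1.73, 1.96, lowest at the transition state.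

For the insertion of ethene into the bond between imine carbon and ether oxygen the calculation gives a 67.0 kcal/mol barrier in electronic energy above the separated molecules at ωB97M-V/def2-TZVP//B3LYP-D3(BJ)/def2-SVP in the gas phase.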